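`COC[S@@:4](=O)[O:7][C:2](C)(C)[C:3]#[CH:8]>>COC[S@:4](=O)([CH:8]=[C:3]=[C:2](C)C)=[O:7]`

`COc1ccc([S@:4](=O)[O:7][C:2](C)(C)[C:3]#[CH:8])cc1>>COc1ccc([S@@:4](=O)([CH:8]=[C:3]=[C:2](C)C)=[O:7])cc1`

Each of the two reactions drawn here, read from left to right, is a [2,3] rearrangement of a propargyl sulfinate to an allenyl sulfone.

The methoxymethyl member and the 4-methoxyphenyl member share one propargyl unit. Its centre is C2, a tertiary carbon with two methyl groups on it. C2 is joined on one side to O7 and on the other to C3, and C3 is triple-bonded to the terminal carbon C8, which carries one hydrogen. O7 links this unit to the sulfur S4, and S4 also bears a doubly bonded oxygen, so each starting molecule is a sulfinate ester. In both members, the new bond C8-S4 forms and the bond C2-O7 breaks in the same step. The reacting atoms S4, O7, C2, C3 and C8 make a ring of five atoms at the transition state. The one group that is changed sits directly on S4, an atom that gains a bond. In the methoxymethyl member it is a methylene carbon carrying a methoxy group. In the 4-methoxyphenyl member it is a benzene ring with a methoxy group para to S4. Each product is an allenyl sulfone. C8-C3 is a double bond there, C3-C2 is a double bond, and O7-S4 is a double bond. C8 keeps its hydrogen, C2 keeps its two methyl groups, and S4 carries two oxygens, C8 and the changed group.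

The barriers are told at B3LYP-D3(BJ)/def2-SVP, in the gas phase, all of them; a gap is called only where it is larger than 1.0 kcal/mol; a barrier means, for both members, the height above the reactant at its lowest located minimum; both kinds of energy rest on the geometries computed at B3LYP-D3(BJ)/def2-SVP, and the harmonic frequencies are computed there too; to get the zero-point-corrected energy, the harmonic vibrations' zero-point energy is added to the electronic energy.

In electronic energy the barrier is 29.3 kcal/mol for the methoxymethyl member and 29.7 kcal/mol for the 4-methoxyphenyl member: 0.4 kcal/mol apart, and so too close to call.

For the methoxymethyl member the barrier in the zero-point-corrected energy is 28.1 kcal/mol, for the 4-methoxyphenyl member it is 29.3 kcal/mol, a gap of 1.2 kcal/mol with the methoxymethyl member as the lower.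

The barriers move by -1.2 kcal/mol for the methoxymethyl member and by -0.4 kcal/mol for the 4-methoxyphenyl member between electronic energy and the zero-point-corrected energy: the gap (the 4-methoxyphenyl member's barrier less the methoxymethyl member's) goes from +0.4 kcal/mol to +1.2 kcal/mol and so moves by 0.8 kcal/mol.

Taking the counted pairs of the class together, 39 pairs of 33 reactions, 0.7 kcal/mol is the median size of a barrier's move and 0.1 kcal/mol that of a gap's; eight of ten gaps move by 0.8 kcal/mol or less; the order that is called in electronic energy, in 13 pairs, stands in the zero-point-corrected energy in 12, is turned round in none and is too close to call in 1; this pair is one of those counted.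

When a further pair of the class is taken up, what the gap is in electronic energy serves as the estimate in the zero-point-corrected energy, and 0.8 kcal/mol is what eight of ten keep within; a barrier by itself moves by 0.7 kcal/mol in the median, at least twice as far as a gap (0.1 kcal/mol); how true the harmonic treatment is lies outside these numbers.

Worked on this pair: a move of 0.8 kcal/mol, within the 0.8 kcal/mol that eight of ten keep; too close to call in electronic energy, the pair's order is called in the zero-point-corrected energy: the methoxymethyl member has the lower barrier.

How often such an estimate holds was counted on some computed cases of the class; for further cases it may hold less often.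

With the geometries unchanged, a better level, ωB97M-V/def2-TZVP, gives electronic barriers of 30.5 kcal/mol for the methoxymethyl member and 26.4 kcal/mol for the 4-methoxyphenyl member. By those values the 4-methoxyphenyl member has the lower barrier. With zero-point energy, by the same corrections as above, they become 29.3 kcal/mol for the methoxymethyl member and 26.0 kcal/mol for the 4-methoxyphenyl member, so there the 4-methoxyphenyl member has the lower barrier, the reverse of the order found above.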